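`FC(F)[CH2:5][OH:8].C/[CH:4]=[N:9]/C`

Start with the left side of the drawing, and ask what sits on the reacting atoms. C5 carries a difluoromethyl group, the oxygen O8 with its hydrogen H8, and the hydrogen H5. In the other molecule, C4 carries a methyl group and a double bond to N9, and N9 carries a methyl group of its own. Here is the whole step: `FC(F)[CH2:5][OH:8].C/[CH:4]=[N:9]/C>>FC(F)[CH:5]=[O:8].C[CH2:4][NH:9]C`.

What must change? H5-C5 and O8-H8 break, while H5-C4 and H8-N9 form. C5-O8 rises to a double bond, and C4-N9 drops to a single bond. The step drawn here, read from left to right, is an uncatalysed transfer of two hydrogens from an alcohol to an imine.

How high should the climb be? The forecaster reasoned that two neutral closed-shell molecules would have to come close and distort before the new bonds gain much strength. It expected the two fluorines to pull electron density from C5 and make H5 harder to deliver. It thought the nitrogen lone pair would be ready to take the proton.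

And the energy of the step? The forecaster reasoned that saturating the carbon-nitrogen double bond would release more energy than saturating the carbon-oxygen double bond. It thought the fluorines would destabilise the aldehyde relative to the alcohol. It concluded that the two effects would largely cancel and leave the step slightly downhill.

Now to the calculation. For every energy from here on, barriers are counted from the separated molecules; unless something else is named they are given in electronic energy, in the gas phase, at ωB97M-V/def2-TZVP//B3LYP-D3(BJ)/def2-SVP. For this saddle point the calculation gives a barrier in electronic energy above the separated molecules at ωB97M-V/def2-TZVP//B3LYP-D3(BJ)/def2-SVP in the gas phase that comes to 28.2 kcal/mol. The blind forecast of 42.0 kcal/mol for the barrier in electronic energy above the separated molecules at ωB97M-V/def2-TZVP//B3LYP-D3(BJ)/def2-SVP in the gas phase came out 13.8 kcal/mol too high.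

What do other levels give on the same geometries? The barrier in electronic energy above the separated molecules in the gas phase, always with the saddle point and the minima on both sides as optimised at B3LYP-D3(BJ)/def2-SVP, comes to 17.1 kcal/mol at B3LYP-D3(BJ)/def2-SVP, 25.2 kcal/mol at M06-2X/6-31G(d), 25.2 kcal/mol at ωB97X-D/6-311+G(d,p), 21.1 kcal/mol at ωB97X-D/def2-SVP and 28.2 kcal/mol at ωB97M-V/def2-TZVP.

Now count from the geometry's own level, one comparison at a time. Going from B3LYP-D3(BJ)/def2-SVP to M06-2X/6-31G(d)//B3LYP-D3(BJ)/def2-SVP, in electronic energy in the gas phase, raises the barrier, counted from the separated molecules, by 8.1 kcal/mol. Next, going from B3LYP-D3(BJ)/def2-SVP to ωB97X-D/6-311+G(d,p)//B3LYP-D3(BJ)/def2-SVP, in electronic energy in the gas phase, raises the barrier, counted from the separated molecules, by 8.1 kcal/mol. Then, going from B3LYP-D3(BJ)/def2-SVP to ωB97X-D/def2-SVP//B3LYP-D3(BJ)/def2-SVP, in electronic energy in the gas phase, raises the barrier, counted from the separated molecules, by 4.0 kcal/mol.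

What does a continuum around the molecules do to the barrier? Take one model at a time. Going from the gas phase to a conductor-like polarizable continuum model of acetonitrile at B3LYP-D3(BJ)/def2-SVP, in electronic energy, moves the barrier, counted from the separated molecules, by 0.7 kcal/mol, which counts as about the same. Next, going from the gas phase to the SMD (solvation model based on density) continuum model of acetonitrile at B3LYP-D3(BJ)/def2-SVP, in electronic energy, moves the barrier, counted from the separated molecules, by 0.6 kcal/mol, which counts as about the same. Switch solvent now: going from the gas phase to a conductor-like polarizable continuum model of toluene at B3LYP-D3(BJ)/def2-SVP, in electronic energy, moves the barrier, counted from the separated molecules, by 0.5 kcal/mol, which counts as about the same. Finally, going from the gas phase to the SMD (solvation model based on density) continuum model of toluene at B3LYP-D3(BJ)/def2-SVP, in electronic energy, moves the barrier, counted from the separated molecules, by 0.2 kcal/mol, which counts as about the same.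

Where does the step lead? The path has a reaction energy in electronic energy between the minima at the two ends of the path at B3LYP-D3(BJ)/def2-SVP in the gas phase that comes to 13.6 kcal/mol. It also has a reaction energy in electronic energy between the minima at the two ends of the path at ωB97M-V/def2-TZVP//B3LYP-D3(BJ)/def2-SVP in the gas phase that comes to 13.3 kcal/mol. The step shows a reaction energy in electronic energy between the separate, relaxed molecules of the two sides at ωB97M-V/def2-TZVP//B3LYP-D3(BJ)/def2-SVP in the gas phase that comes to 5.1 kcal/mol. The blind forecast of -1.0 kcal/mol for the reaction energy in electronic energy between the separate, relaxed molecules of the two sides at ωB97M-V/def2-TZVP//B3LYP-D3(BJ)/def2-SVP in the gas phase came out 6.1 kcal/mol too low.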